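What can be read off the drawings before anything is computed? In `COC(=O)[N-:5][N+:1](C)=[CH2:7]` the end carbon C7 is an unsubstituted methylene group bonded to N1, and N1 carries a methyl group and a formal positive charge. Beside N1 stands N5, with a formal negative charge and the methoxycarbonyl ester group. In `C[C:6]#[C:3]CC#N` the triple bond joins two different carbons. C6 carries a methyl group. C3 carries a cyanomethyl group, with one methylene between C3 and the cyano group.

What has to be settled is which end meets which. The two ends C7 and N5 can take the two alkyne carbons in two ways. Path 1 is `COC(=O)[N-:5][N+:1](C)=[CH2:7].C[C:6]#[C:3]CC#N>>COC(=O)[N:5]1[N:1](C)[CH2:7][C:6](C)=[C:3]1CC#N`: C7-C6 forms, N5-C3 forms, and the product is `COC(=O)N1C(CC#N)=C(C)CN1C`. Path 2 is `COC(=O)[N-:5][N+:1](C)=[CH2:7].C[C:6]#[C:3]CC#N>>COC(=O)[N:5]1[N:1](C)[CH2:7][C:3](CC#N)=[C:6]1C`: C7-C3 forms, N5-C6 forms, and the product is `COC(=O)[N:5]1[C:6](C)=[C:3](CC#N)[CH2:7][N:1]1C`. Both drawn products hold a five-membered ring. In the product of path 1, N5 with its ester is bonded to C3 with its cyanomethyl group. In the product of path 2, N5 is bonded to C6 with its methyl group, and C3 is bonded to C7.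

What might a reader of the structures alone say about the two barriers? The forecaster reasoned that C7 would be the more nucleophilic end, with the lone pair on N5 partly given over to the carbonyl, but it was mistaken in that ranking: in an azomethine imine such as this, the nucleophilic end is the terminal nitrogen, N5. It reasoned that the cyano group would act inductively across its methylene and would leave C3 the more electron-poor alkyne carbon, a ranking that is probably mistaken too, as such a pull tends to leave the far carbon, C6, the more electron-poor. From these premises the forecaster argued that C7 should pair with C3. The forecaster thought that the ester on N5 and the cyanomethyl group on C3 would get in each other's way on path 1, and that path 2 would keep those two groups apart. The forecaster expected that path 2 would have the lower barrier, and it guessed a number for the gap.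

Energies need a common footing: energies are given in electronic energy at ωB97M-V/def2-TZVP//B3LYP-D3(BJ)/def2-SVP in the gas phase and a barrier is counted from the separated molecules, unless something else is named. The blind forecast that path 2 would have the lower barrier holds: the barrier in electronic energy above the separated molecules at ωB97M-V/def2-TZVP//B3LYP-D3(BJ)/def2-SVP in the gas phase on path 2, 7.0 kcal/mol, is lower than that on path 1, 8.1 kcal/mol. As for the size of the difference, the blind forecast of 1.5 kcal/mol for the gap by which path 2 would lie below the other, both barriers taken in electronic energy above the separated molecules at ωB97M-V/def2-TZVP//B3LYP-D3(BJ)/def2-SVP in the gas phase, came out 0.4 kcal/mol too large, which counts as a hit. Path 2 is favoured over path 1, of the paths computed, and the barrier in electronic energy above the separated molecules at ωB97M-V/def2-TZVP//B3LYP-D3(BJ)/def2-SVP in the gas phase of path 1 lies 1.1 kcal/mol above that of path 2.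

What do the two transition states look like? The saddle point of path 1 shows lengths of 2.26 Å for C7-C6 and 2.29 Å for N5-C3 at the transition state of path 1. The saddle point of path 2 shows lengths of 2.22 Å for C7-C3 and 2.41 Å for N5-C6 at the transition state of path 2.

How far have the forming bonds come at these points? That question needs a definition: bond orders are Wiberg bond orders in the IAO basis, at B3LYP-D3(BJ)/def2-SVP. The mean share of their change in bond order that the two forming bonds have made at the transition state of path 2, 25%, and that at the transition state of path 1, 25%, are about the same. The transition state is early in both paths.

How evenly does each path make its two bonds? The synchronicity at the transition state of path 1, 0.87, is larger than that at the transition state of path 2, 0.78.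

Does anything separate the two products? The reaction energy in electronic energy between the separate, relaxed molecules of the two sides at ωB97M-V/def2-TZVP//B3LYP-D3(BJ)/def2-SVP in the gas phase on path 2, -68.3 kcal/mol, and that on path 1, -67.8 kcal/mol, are about the same.

A sceptic's last question concerns the method. The barriers can be read again at the level that supplied the geometries. The barrier in electronic energy above the separated molecules at B3LYP-D3(BJ)/def2-SVP in the gas phase on path 2, 1.8 kcal/mol, and that on path 1, 2.2 kcal/mol, are about the same.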